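The question is which bonds are made and which are lost in `C[CH:5]=[C:7]=O.O=[C:3]=[CH:4]F>>C[C@H:5]1[C:7](=O)[C@H:4](F)[C:3]1=O`. A methyl group sits on C5 of methylketene and a fluorine atom sits on C4 of fluoroketene, and C5 and C4 each also bear one hydrogen. Next to them stand C7 and C3, the ketene carbons, each carrying a doubly bound oxygen. As drawn, from left to right, this step is a [2+2] cycloaddition of two ketenes to a cyclobutane-1,3-dione. The left side holds two separate molecules and the right side holds one, a dione. The new bonds are C5-C3 and C7-C4, and each joins the substituted end of one ketene to the oxygen-bearing carbon of the other. The carbon-carbon double bonds are gone: C5-C7 drops to a single bond, and C4-C3 drops to a single bond. C7 and C3 are now ketone carbons, and C5 and C4, each bonded to both of them, are drawn as stereocentres. The comparison is of electronic energies in the gas phase; reaction energies are differences between the separate, relaxed molecules of the two sides; the two levels differ in how the energy is computed, not in the structures: the geometries are those of B3LYP-D3(BJ)/def2-SVP. At B3LYP/def2-SVP this step's reaction energy is -31.6 kcal/mol; at B3LYP-D3(BJ)/def2-SVP it is -36.1 kcal/mol: a shift of -4.5 kcal/mol. For this class (52 counted steps), the median shift is -7.3 kcal/mol and eight of ten fall between -7.9 kcal/mol and -5.2 kcal/mol; this step, not one of those counted, lies over that span. For a further step in this class, take 7.3 kcal/mol off its reaction energy at B3LYP/def2-SVP to estimate the one at B3LYP-D3(BJ)/def2-SVP; 2.1 kcal/mol is the margin, as far as that span reaches from the median; that margin is on the change of level alone. For this step the rule yields -31.6 kcal/mol less 7.3 kcal/mol, that is -38.9 kcal/mol; at B3LYP-D3(BJ)/def2-SVP the calculation gives -36.1 kcal/mol, 2.8 kcal/mol away, outside the margin.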